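Which bonds change in this step, and how high is its barrier? As drawn, `CC(=O)O[CH2:4][CH2:9][Se@:5](C)=[O:6]>>CC(=O)O[CH:4]=[CH2:9].C[Se:5][OH:6]` carries an acetate group on C4, joined through its ester oxygen, and a selenium atom, Se5, on the neighbouring C9. As drawn, from left to right, this step is a selenoxide syn elimination.

The reactant, `CC(=O)O[CH2:4][CH2:9][Se@:5](C)=[O:6]`, is a two-carbon chain with these two groups at its ends. C4 is a methylene carbon: it bears the ester oxygen, C9, H4 and one further hydrogen. C9 is also a methylene carbon, bonded to C4 and Se5 and bearing two hydrogens. Se5 bears C9, a methyl group and O6, which is drawn doubly bonded to it, and the drawing gives selenium a defined configuration. O6 is terminal and has no other partner. The acetyl part of the ester and the methyl group on selenium stay untouched.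

One bond forms: H4-O6, between the hydrogen on C4 and the oxygen on selenium. Two bonds break: H4-C4 and C9-Se5. C4-C9 rises to a double bond, and Se5-O6 drops to a single bond. At the saddle point, the reacting atoms H4, C4, C9, Se5 and O6 form a ring of five atoms.

The step gives two molecules. In `[CH2:9]=[CH:4]OC(C)=O` the new feature is the C4-C9 double bond: C4 now bears the ester oxygen and one hydrogen, and C9 is a methylene end. In `C[Se:5][OH:6]` the new bond is H4-O6, and selenium now bears the methyl group and O6.

Counted from the reactant at its lowest located minimum: electronic energies, gas phase, geometries from B3LYP-D3(BJ)/def2-SVP throughout. At B3LYP-D3(BJ)/def2-SVP this step's barrier is 22.3 kcal/mol, at B3LYP-D3(BJ)/def2-TZVP 25.4 kcal/mol: a move by +3.1 kcal/mol. The 35 steps of its class computed alike show +2.8 kcal/mol in the median for that change, eight of ten between +1.9 kcal/mol and +3.3 kcal/mol: this step lies inside that span. In eight of ten or more of these steps the class's median, added to the barrier at B3LYP-D3(BJ)/def2-SVP, gave the barrier at B3LYP-D3(BJ)/def2-TZVP to within 0.9 kcal/mol: on a next step of the class computed alike allow for that much. On this step itself 22.3 kcal/mol with the median added gives 25.1 kcal/mol, 0.3 kcal/mol from the 25.4 kcal/mol at B3LYP-D3(BJ)/def2-TZVP: within that allowance; taken as it is, the barrier at B3LYP-D3(BJ)/def2-SVP misses that at B3LYP-D3(BJ)/def2-TZVP by 3.1 kcal/mol; this step is one of the 35 steps counted.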